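At the reactant end of the path stand the two partners, each with its bonds as drawn. One is the nitrile sulfide `[CH:3]#[N+:4][S-:8]`: an open chain of three atoms, C3, N4 and S8, with a triple bond C3-N4, a formal positive charge on N4 and a formal negative charge on S8. C3 carries one hydrogen. The other is the alkene `CC(C)(C)C(=O)[CH:1]=[CH2:6]`: its double bond joins C6, a methylene end, to C1, and C1 carries a carbonyl group whose carbon in turn bears a tert-butyl group. The step as a whole is `[CH:3]#[N+:4][S-:8].CC(C)(C)C(=O)[CH:1]=[CH2:6]>>CC(C)(C)C(=O)[C@H:1]1[S:8][N:4]=[CH:3][CH2:6]1`.

The step drawn here, read from left to right, is a 1,3-dipolar cycloaddition of a nitrile sulfide to an alkene.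

Reading the two sides against each other, two bonds form: C3-C6 joins the hydrogen-bearing end of the chain to the methylene end of the alkene, and S8-C1 joins the sulfur end to the carbon that bears the carbonyl group. C6-C1 drops to a single bond. C3-N4, drawn triple on the left, is drawn double on the right. The formal charges on N4 and S8 are gone from the right-hand side. The product `CC(C)(C)C(=O)[C@@H]1CC=NS1` holds a ring of five atoms, and the carbonyl group stands outside that ring.

For the path that comes next, energies are given in electronic energy at B3LYP-D3(BJ)/def2-SVP in the gas phase, unless something else is named, and a barrier is counted from the complex of the two partners. By bond order is meant the Wiberg bond order in the IAO basis.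

How far apart do C3 and C6 stand on the path, and S8 and C1, and what is the energy there? In the calculation, at 25% of the stretch of the path in which the bonds change the electronic energy at B3LYP-D3(BJ)/def2-SVP in the gas phase is 7.2 kcal/mol above the complex of the two partners, with C3-C6 at 2.27 Å (bond order 0.25), S8-C1 at 2.94 Å (0.16).

Where does the transition state lie? On the computed path, the transition state lies at 26% of the stretch of the path in which the bonds change. Judged by how far the bond changes have come, the transition state is early.

How high is the barrier of the step? The calculation gives a barrier of 7.2 kcal/mol in electronic energy above the complex of the two partners at B3LYP-D3(BJ)/def2-SVP in the gas phase. Beside it stands a barrier of 10.6 kcal/mol in electronic energy above the complex of the two partners at ωB97M-V/def2-TZVP//B3LYP-D3(BJ)/def2-SVP in the gas phase.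

The transition state is s-cis: the carbonyl group on C1 has its oxygen on the same side of its bond to C1 as the double bond C6-C1. The path runs in one stage.

Where do C3-C6 and S8-C1 stand toward the close of the stretch in which the bonds change? Then, on the computed path, at 97% of the stretch of the path in which the bonds change the electronic energy at B3LYP-D3(BJ)/def2-SVP in the gas phase is 32.5 kcal/mol below the complex of the two partners, with C3-C6 at 1.52 Å (bond order 0.99), S8-C1 at 2.14 Å (0.81).

The point at 97% of that stretch is not the path's end: its energy stands 6.8 kcal/mol above the minimum at the product end of the path. The step has a reaction energy in electronic energy between the minima at the two ends of the path at B3LYP-D3(BJ)/def2-SVP in the gas phase that comes to -39.3 kcal/mol. This step's reaction energy is better taken from ωB97M-V/def2-TZVP, which on the same geometries gives -47.5 kcal/mol.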